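`c1ccc([N+:8](=[CH2:3])[O-:6])cc1.C[Se][CH:5]=[CH2:2]`

Exam question: trace this step from the structures of the two partners to the ring that it closes, and give the place of its transition state and the height of its barrier.

The ring of atoms in which the bonds change has five members, C3, N8, O6, C2 and C5, and the labels sit on them in the reaction as drawn: `c1ccc([N+:8](=[CH2:3])[O-:6])cc1.C[Se][CH:5]=[CH2:2]>>C[Se][C@@H:5]1[CH2:3][N:8](c2ccccc2)[O:6][CH2:2]1`. The step drawn here, read from left to right, is a 1,3-dipolar cycloaddition of a nitrone to an alkene.

In the nitrone, C3 is a methylene end doubly bonded to N8. N8 carries the phenyl ring and a formal positive charge, and O6, joined to N8, carries a formal negative charge. In the alkene, C5 carries the methylseleno group and is doubly bonded to C2, a methylene end. Two bonds form: C3-C5 and O6-C2. These close the ring, with the methylseleno group on C5 next to C3 and with C2 joined to O6. C3-N8 drops to a single bond, and C5-C2 drops to a single bond. The phenyl ring and the methylseleno group stand outside the ring of atoms that react. C3 and C2 end as ring methylene groups, and C5 as the ring carbon bearing selenium. The path followed is exo, with the methylseleno group as the reference group.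

To put numbers on this path, note that unless something else is named, an energy here is an electronic energy at B3LYP-D3(BJ)/def2-SVP in the gas phase and a barrier is counted from the complex of the two partners. Also, the bond orders are of Wiberg's kind, in the IAO basis.

The atoms to watch are C3 with C5 and O6 with C2: once 2% of the stretch of the path in which the bonds change lies behind, the electronic energy at B3LYP-D3(BJ)/def2-SVP in the gas phase has come to 6.1 kcal/mol above the complex of the two partners; C3-C5 measures 2.76 Å (bond order 0.05), O6-C2 measures 2.56 Å (0.06).

Where does the transition state lie? The transition state is reached at 47% of the stretch of the path in which the bonds change.

How high is the barrier there? The calculation arrives at a barrier that comes to 15.4 kcal/mol in electronic energy above the complex of the two partners at B3LYP-D3(BJ)/def2-SVP in the gas phase, and next to it stands a barrier that comes to 17.9 kcal/mol in electronic energy above the complex of the two partners at ωB97M-V/def2-TZVP//B3LYP-D3(BJ)/def2-SVP in the gas phase.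

How far have the two forming bonds come at that place? Early or late is judged here by the bond orders: on average the two forming bonds have come 37% of their way at the transition state (early under 40%, late over 60%), which makes it early; the place on the way, in per cent of the stretch, is a second measure.

The path runs in one stage.

Then C3-C5 and O6-C2 come up once more: once 74% of the stretch of the path in which the bonds change lies behind, the electronic energy at B3LYP-D3(BJ)/def2-SVP in the gas phase has come to 3.6 kcal/mol above the complex of the two partners; C3-C5 measures 1.85 Å (bond order 0.78), O6-C2 measures 1.86 Å (0.68).

The point at 74% of that stretch is not the path's end: its energy stands 29.3 kcal/mol above the minimum at the product end of the path. The step as a whole comes out with a reaction energy that comes to -25.7 kcal/mol in electronic energy between the minima at the two ends of the path at B3LYP-D3(BJ)/def2-SVP in the gas phase.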